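Bonds to make and break in `CO/[CH:9]=[CH:6]/COC/[CH:5]=[C:4](\C(F)(F)F)[CH:7]=[CH2:3]>>CO[C@@H:9]1[CH2:3][CH:7]=[C:4](C(F)(F)F)[C@H:5]2COC[C@H:6]21`: C3-C9 and C5-C6 have to be made, and no bond breaks outright, the remaining changes being changes of order. As drawn, from left to right, this step is an intramolecular Diels-Alder reaction.

Now the reactant, read along the chain. All the reacting atoms sit in one open-chain molecule, with two conjugated carbon-carbon double bonds at one end and a third double bond at the other. The diene is C5, C4, C7, C3, drawn with double bonds at C4-C5 and C3-C7 and a single bond at C7-C4. C3 is a terminal methylene end, C7 carries one hydrogen, C4 carries the trifluoromethyl group, and C5 carries one hydrogen plus the tether. The other alkene is C9-C6: C9 carries the methoxy group and one hydrogen, C6 carries one hydrogen and the tether. That tether is three atoms long, a methylene, the ether oxygen and a methylene, running from C5 to C6.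

Now the changes. C3-C9 forms, linking the methylene end of the diene to the methoxy-bearing carbon. C5-C6 forms, linking the two carbons that carry the tether. C7-C4 rises to a double bond. C3-C7 drops to a single bond, C4-C5 drops to a single bond, and C9-C6 drops to a single bond. None of the bonds to the methoxy group, the trifluoromethyl group or the tether changes.

New in `CO[C@@H:9]1[CH2:3][CH:7]=[C:4](C(F)(F)F)[C@H:5]2COC[C@H:6]21`: a six-membered carbocycle, fused at C5-C6 to a five-membered ring holding the ether oxygen. C9, C5 and C6 are now stereocentres, C3 is a ring methylene, and the trifluoromethyl group stands at C4 on the one remaining double bond.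

B3LYP-D3(BJ)/def2-SVP, gas phase, for energies, geometries and harmonic frequencies alike; in this class one molecule passes through the saddle point, and both barriers count from the reactant at its lowest located minimum. Added here is the change in zero-point energy, the energy that a molecule's vibrations keep even at absolute zero. The barrier goes from 23.7 kcal/mol in electronic energy to 24.0 kcal/mol with zero-point energy: by +0.3 kcal/mol. 338 reactions of the class are counted: their median correction is +0.8 kcal/mol, and four of five run from +0.4 kcal/mol to +1.1 kcal/mol. Adding 0.8 kcal/mol to the electronic barrier of each of these reactions gave the one with zero-point energy to within 0.4 kcal/mol in at least four cases in five: the margin to keep. 23.7 kcal/mol plus 0.8 kcal/mol makes 24.5 kcal/mol; computed: 24.0 kcal/mol; the gap, 0.5 kcal/mol, lies outside the margin.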